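`C[C:3](=[O:7])[N:2](c1ccco1)[Si:1](C)(C)C>>C/[C:3]([O:7][Si:1](C)(C)C)=[N:2]\c1ccco1`

`C[C:3](=[O:7])[N:2](C(F)F)[Si:1](C)(C)C>>C/[C:3]([O:7][Si:1](C)(C)C)=[N:2]\C(F)F`

The two reactions shown share their class: either one, taken from left to right as drawn, is a 1,3-shift of a silyl group from nitrogen to oxygen.

One group is all that separates the two structures: the 2-furyl member carries a 2-furyl group on N2, where the difluoromethyl member carries a difluoromethyl group. Each left-hand side is an amide with silicon on its nitrogen: N2 is bonded to Si1 of the trimethylsilyl group, to the changed group and to C3, and C3 holds a methyl group and a double bond to O7. On each right-hand side, Si1 is bonded to O7, and N2 has two neighbours, C3 and the changed group. The new bond is Si1-O7, and the bond that is gone is Si1-N2. In the drawing, N2-C3 also rises to a double bond and C3-O7 drops to a single bond. The changed group is therefore bonded directly to an atom whose bonds change. On the left-hand side, N2 links it to C3 and Si1; on the right-hand side, N2 links it to C3 alone, and Si1 lies beyond C3 and O7. In the 2-furyl member, N2 is bonded to a carbon of a five-membered ring of four carbons and one oxygen, and that carbon stands next to the ring oxygen. In the difluoromethyl member, N2 is bonded to a carbon bearing two fluorines and one hydrogen.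

Lower means further towards the negative; at 1.0 kcal/mol or less apart, two reaction energies are too close to call; one definition serves both members: right-hand side less left-hand side, taken between the reactant and the product, each at its lowest located minimum; the four reaction energies are electronic energies, computed at B3LYP-D3(BJ)/def2-SVP; the four numbers rest on the structures optimised in the gas phase.

In the gas phase the 2-furyl member shows a reaction energy of 1.8 kcal/mol, the difluoromethyl member one of 3.5 kcal/mol, so that the 2-furyl member lies 1.7 kcal/mol lower.

The reaction energies in a conductor-like polarizable continuum model of acetonitrile are 3.4 kcal/mol (the 2-furyl member) and 4.7 kcal/mol (the difluoromethyl member): a difference of 1.3 kcal/mol, and the 2-furyl member lies lower.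

The difluoromethyl member's reaction energy less the 2-furyl member's equals the energy of an exchange on paper, in which the difluoromethyl member's reaction runs forwards and the 2-furyl member's backwards.

The step from the gas phase to the conductor-like model of acetonitrile changes the reaction energy of the 2-furyl member by +1.6 kcal/mol and that of the difluoromethyl member by +1.2 kcal/mol; the difference between the two changes by 0.4 kcal/mol, from +1.7 kcal/mol to +1.3 kcal/mol.

The count for this class covers 216 pairs built from 160 reactions: the median sizes are 2.0 kcal/mol for the shift of a reaction energy and 0.4 kcal/mol for the change of a difference; in eight pairs out of ten the change stays at 0.6 kcal/mol or less; 95 pairs can be ranked in the gas phase, and in the conductor-like model of acetonitrile the ranking is unchanged in 68, reversed in none and lost, as too close, in 27; this pair is part of that count.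

For one more pair from the class, no correction is applied: the difference in the gas phase is taken over in the conductor-like model of acetonitrile, and eight times out of ten that misses by 0.6 kcal/mol or less; in 68 of the 95 ranked pairs the lower member stays the same; for a single reaction energy the median shift is 2.0 kcal/mol, two times the difference's 0.4 kcal/mol or more; whether the continuum model is right in itself, these counts do not say.

This pair's own difference changes by 0.4 kcal/mol between the two settings, within the rule's 0.6 kcal/mol; in the gas phase as in the conductor-like model of acetonitrile, the lower reaction energy belongs to the 2-furyl member.

How often such an estimate holds was counted on some computed cases of the class; for further cases it may hold less often.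

On the same geometries the more reliable ωB97M-V/def2-TZVP gives gas-phase reaction energies of +2.6 kcal/mol for the 2-furyl member and +1.1 kcal/mol for the difluoromethyl member. By those values the difluoromethyl member has the lower reaction energy, the reverse of the order found above. In acetonitrile, by the same solvent shifts as above, they become +4.2 kcal/mol for the 2-furyl member and +2.3 kcal/mol for the difluoromethyl member, so there the difluoromethyl member has the lower reaction energy, the reverse of the order found above.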